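Notes to self on the aziridine hydrogen shift. The forecaster's first thought on seeing the structures was that this should be a shift of a hydrogen between two neighbouring atoms of a small ring. What is drawn is this: `C[C@@H]1[N:7](C)[CH2:5]1>>C[C@@H]1[NH+:7](C)[CH-:5]1`. The reactant `C[C@H]1[CH2:5][N:7]1C` has a ring of three atoms, two carbons and one nitrogen. One ring carbon carries a methyl group, the nitrogen carries another, and the remaining ring carbon is C5, which carries H5. In the step, C5-H5 breaks. The other change is that N7-H5 forms. As drawn, the product `C[C@H]1[CH-:5][NH+:7]1C` has a formal positive charge on N7 and a formal negative charge on C5, and these two atoms are bonded to each other.

Now the forecaster's chain of thought, kept short. The forecaster reasoned that the negative carbon would have no neighbouring group able to spread its charge. It reasoned that the methyl group on the other ring carbon would do nothing to help the carbanion. The step should therefore cost a great deal of energy, in the forecaster's view. The forecaster pictured H5 bridging two atoms that are already bonded to each other, and it expected the angles at the bridging hydrogen to be badly compressed. The forecaster argued that no base and no second molecule would be there to pass the hydrogen along. From these points it expected a very high barrier. The forecaster inferred that a step so costly in energy should have a transition state that looks like the product. The bond from carbon to H5 was expected to be clearly stretched there, and the bond from nitrogen to H5 was expected to be already fairly short. That is all the reasoning I need to keep.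

On to the calculation, geometry before anything else. The starting point for the breaking bond is C5-H5 measuring 1.10 Å at the reactant end of the path. The optimised saddle point has C5-H5 measuring 1.41 Å at the transition state. On this length, the forecast of 1.38 Å for C5-H5 was 0.03 Å too short, which counts as a hit. The second distance to note at the same point is N7-H5 measuring 1.15 Å, and for reference the finished bond has N7-H5 measuring 1.02 Å at the product end of the path. The blind forecast of 1.22 Å for N7-H5 at the transition state was 0.07 Å too long, which counts as a hit. The saddle point carries a single imaginary frequency of 1088i cm-1. For the motion itself, of the stretching of the two forming and breaking bonds in the imaginary mode, C5-H5 makes up 64%, and of the stretching of the two forming and breaking bonds in the imaginary mode, N7-H5 makes up 36%.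

Next question: how much of each bond is there at the saddle point? A convention for my own later reading: the charges are IAO charges and the bond orders are of Wiberg's kind, in the IAO basis, at B3LYP-D3(BJ)/def2-SVP. The analysis shows a C5-H5 bond order of 0.35 at the transition state and an N7-H5 bond order of 0.54. Counted as progress, C5-H5 has made 63% of its change in bond order, and N7-H5 has made 60% of its change in bond order. For the pair, the two forming and breaking bonds have made 62% of their change in bond order on average, with a synchronicity of 0.98 at the transition state. Also worth a line: along the path the bonds change in one stage. Regarding the place of the saddle point on the path, the blind forecast that the transition state would be late holds: the saddle point is late.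

Charges, each atom beside its own reactant value. C5 goes from -0.18 e on C5 at the reactant end of the path to -0.38 e on C5 at the transition state. H5 goes from 0.13 e on H5 at the reactant end of the path to 0.27 e on H5 at the transition state. N7 goes from -0.27 e on N7 at the reactant end of the path to -0.26 e on N7 at the transition state.

Finally the energies, which need their convention stated once: unless something else is named, an energy here is an electronic energy at M06-2X/def2-TZVP on geometries from B3LYP-D3(BJ)/def2-SVP in the gas phase, and a barrier is counted from the minimum at the reactant end of the path. Between reactant and product the calculation finds a 50.5 kcal/mol reaction energy in electronic energy between the minima at the two ends of the path at M06-2X/def2-TZVP//B3LYP-D3(BJ)/def2-SVP in the gas phase. The climb to the saddle point is a barrier in electronic energy above the minimum at the reactant end of the path at M06-2X/def2-TZVP//B3LYP-D3(BJ)/def2-SVP in the gas phase that comes to 68.3 kcal/mol. Set against that number, the blind forecast of 68.0 kcal/mol for the barrier in electronic energy above the minimum at the reactant end of the path at M06-2X/def2-TZVP//B3LYP-D3(BJ)/def2-SVP in the gas phase was 0.3 kcal/mol too low, which counts as a hit.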